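The first thought on seeing `Clc1ccccc1[C:2]#[N+:4][O-:7].C[C:3]#[C:5]C=O>>C[c:3]1[c:2](-c2ccccc2Cl)[n:4][o:7][c:5]1C=O` goes to the ring on the right, five atoms closed from two open molecules. That ring runs C2, N4, O7, C5 and C3, and C3 is joined back to C2. On the left, C2 carries the ortho-chlorophenyl group and is triply bonded to N4 as drawn. N4 bears a formal positive charge and O7 a formal negative charge. C3 and C5 are the two ends of a carbon-carbon triple bond, with the methyl group on C3 and the aldehyde group on C5. Two bonds form, C2-C3 and O7-C5. The step drawn here, read from left to right, is a 1,3-dipolar cycloaddition of a nitrile oxide to an alkyne. Partner A is `[O-:7][N+:4]#[C:2]c1ccccc1Cl`, which bears C2, N4 and O7, and partner B is `C[C:3]#[C:5]C=O`, which bears C3 and C5.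

The forecaster reasoned that the aldehyde group on C5 should polarize the triple bond and make C3 its electron-poor end. It reasoned that the chlorine on the aryl ring would lower the orbitals of the dipole and, probably mistakenly, that this would compress the gap to that triple bond; lowering the dipole's HOMO widens the gap to the LUMO of the electron-poor alkyne. The forecaster mistakenly judged C2 to be the more nucleophilic-looking end of the dipole toward C3, though in a nitrile oxide the nucleophilic end is the oxygen. From that pairing it expected C2-C3 to be the shorter forming bond at the transition state, with O7-C5 lagging. The forecaster assumed a large driving force from the new ring, and it expected a strongly exothermic step. The forecaster concluded that the transition state should therefore come early, with both forming bonds still long. It concluded that the barrier above the complex should be low.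

The calculation takes up these questions in turn, geometry before energy. The reacting atoms at the saddle point form a ring of five atoms, and the path runs in one stage. Take the carbon-carbon contact: the optimised structure has C2-C3 at 2.16 Å at the transition state. The forecast of 2.20 Å for C2-C3 is 0.04 Å longer than the calculated value and counts as a hit. The same bond then reaches C2-C3 at 1.44 Å at the product end of the path. For the carbon-oxygen contact, the saddle point has O7-C5 at 2.36 Å at the transition state. The forecast of 2.42 Å for O7-C5 is 0.06 Å longer than the calculated value and counts as a hit. This bond ends at O7-C5 at 1.35 Å at the product end of the path.

How far have the bonds come at that point? By bond order is meant the Wiberg bond order in the IAO basis, by charge the IAO charge, at B3LYP-D3(BJ)/def2-SVP. The two new contacts carry a C2-C3 bond order of 0.30 at the transition state and an O7-C5 bond order of 0.18. Among the bonds already present, the calculation has an N4-O7 bond order of 1.43, a C2-N4 bond order of 2.06 and a C3-C5 bond order of 2.45. Measured as progress, C2-C3 has covered 25% of the way to its product bond order, and O7-C5 has covered 16% of the way to its product bond order. Along the path C2-C3 changes before O7-C5, and the structure has a synchronicity of 0.80 at the transition state. On average the two forming bonds stand at 20% of their change in bond order at the transition state. The blind forecast that the transition state would be early holds: this is an early transition state.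

Charge moves between the two molecules as well: partner A has given up 0.03 e of charge at the transition state, and partner B has taken up 0.03 e of charge at the transition state.

The energies come next. What follows is electronic energy at ωB97M-V/def2-TZVP on geometries from B3LYP-D3(BJ)/def2-SVP in the gas phase, with each barrier counted from the complex of the two partners, wherever nothing else is named. Among the frontier orbitals, partner A has the HOMO of partner A at -6.6 eV at B3LYP-D3(BJ)/def2-SVP and the LUMO of partner A at -1.8 eV at B3LYP-D3(BJ)/def2-SVP. Partner B has the HOMO of partner B at -7.4 eV at B3LYP-D3(BJ)/def2-SVP and the LUMO of partner B at -1.8 eV at B3LYP-D3(BJ)/def2-SVP. Pairing the two molecules across these orbitals, the gap from the HOMO of partner A to the LUMO of partner B at B3LYP-D3(BJ)/def2-SVP, 4.8 eV, is smaller than the gap from the HOMO of partner B to the LUMO of partner A at B3LYP-D3(BJ)/def2-SVP, 5.6 eV. Bending each molecule into its saddle-point shape has a price: the electronic distortion energy of partner A at B3LYP-D3(BJ)/def2-SVP in the gas phase, 18.6 kcal/mol, is larger than that of partner B, 8.2 kcal/mol. Against this price stands an electronic interaction energy of -16.9 kcal/mol between the two distorted partners at the transition state at B3LYP-D3(BJ)/def2-SVP in the gas phase. Over the whole step, the calculation has a reaction energy that comes to -77.1 kcal/mol in electronic energy between the minima at the two ends of the path at ωB97M-V/def2-TZVP//B3LYP-D3(BJ)/def2-SVP in the gas phase.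

The height of the pass remains. Level after level on the same structures (the saddle point and the minima on both sides, from B3LYP-D3(BJ)/def2-SVP), the barrier in electronic energy above the complex of the two partners in the gas phase reads 19.4 kcal/mol at B3LYP-D3(BJ)/def2-SVP, 22.4 kcal/mol at M06-2X/6-311+G(d,p), 21.1 kcal/mol at M06-2X/6-31G(d), 18.4 kcal/mol at PBE0-D3(BJ)/def2-TZVP and 20.6 kcal/mol at ωB97M-V/def2-TZVP. The blind forecast of 13.0 kcal/mol for the barrier in electronic energy above the complex of the two partners at ωB97M-V/def2-TZVP//B3LYP-D3(BJ)/def2-SVP in the gas phase lies 7.6 kcal/mol under the calculated value.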